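`[CH:2]#[N+:7][CH2-:5].C/[CH:6]=[CH:4]/Sc1ccccc1`

Which bonds change in this step, between which labelled atoms, and what does each reacting atom bear once the step is complete? A phenylthio group sits on C4 and a methyl group on C6, the two alkene carbons of the reaction `[CH:2]#[N+:7][CH2-:5].C/[CH:6]=[CH:4]/Sc1ccccc1>>C[C@@H:6]1[CH:2]=[N:7][CH2:5][C@H:4]1Sc1ccccc1`. As drawn, from left to right, this step is a 1,3-dipolar cycloaddition of a nitrile ylide to an alkene.

One molecule is an unbranched chain of three heavy atoms. C2 bears one hydrogen and a triple bond to N7, which carries a formal positive charge. N7 is joined by a single bond to C5, a methylene end with a formal negative charge. The two ends of this chain, C2 and C5, bear hydrogen alone and are the carbons that react.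

The other molecule has its double bond between C6 and C4, drawn trans, and each of these carbons bears one hydrogen. C6 bears the methyl group. On C4, a sulfur atom links the alkene to an unsubstituted phenyl ring.

Two bonds form. The new bond C2-C6 joins the hydrogen-bearing end of the chain to the methyl-bearing alkene carbon, and the new bond C5-C4 joins the methylene end to the sulfur-bearing alkene carbon. C6-C4 drops to a single bond.

The product holds a new five-membered ring with one nitrogen atom in it. Within this ring, C2 keeps its hydrogen and now bears a double bond to N7, and the formal charges are gone. C5 is a methylene group between N7 and C4. C6 bears the methyl group and one hydrogen, C4 the phenylthio group and one hydrogen, and both are drawn as stereocentres.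

Both barriers are electronic energies in the gas phase, counted from the separated molecules, on geometries from B3LYP-D3(BJ)/def2-SVP. This step's barrier reads 11.6 kcal/mol at B3LYP/def2-SVP and 4.0 kcal/mol at B3LYP-D3(BJ)/def2-SVP, a move by -7.6 kcal/mol. Among the 102 steps of its class computed alike the median move is -7.1 kcal/mol; between -8.1 kcal/mol and -6.3 kcal/mol lie eight of ten: this step lies inside that span. For a next step of this class computed alike: add the class's median to the barrier at B3LYP/def2-SVP and allow for 1.0 kcal/mol: so near the sum came to the barrier at B3LYP-D3(BJ)/def2-SVP in eight of ten or more of these steps. For this step the sum is 4.5 kcal/mol and the barrier at B3LYP-D3(BJ)/def2-SVP 4.0 kcal/mol: 0.5 kcal/mol apart, within the allowance.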